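Start with the drawn reaction, and read it with me: `C(C)N(C1N(C)[C@@H](C[C@@H](C=1[N+]([O-])=O)C)OC[CH:4]=[CH2:1])Cc1ccc(Cl)nc1.C1CC([C:2]#[N+:5][O-:7])CCC1>>C1CC(CCC1)[C:2]1=[N:5][O:7][C@H:4](CO[C@@H]2C[C@@H](C(=C(N(CC)Cc3cnc(Cl)cc3)N2C)[N+](=O)[O-])C)[CH2:1]1`. On the left stands the substrate, whose six-membered ring holds one nitrogen bearing a methyl group. That ring also carries a nitro group, a methyl group and, on a carbon next to the ring nitrogen, an amino nitrogen with an ethyl group and a chloropyridine arm. Another ring carbon bears an ether oxygen, and behind that oxygen come a methylene and the terminal alkene, with C4 double-bonded to the end carbon C1. The second molecule is the cyclohexyl nitrile oxide. Its C2 bears the cyclohexyl ring and a triple bond to N5, and N5, with a positive formal charge, is bonded to O7, with a negative formal charge.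

What changes in the drawing? C1-C2 forms, C4-O7 forms, C1-C4 falls to a single bond, and C2-N5 falls to a double bond. The product carries a new five-membered ring. Its members are C1, C2, N5, O7 and C4.

The reaction is a cycloaddition of a nitrile oxide to a terminal alkene.

What would you say with only these drawings? The forecaster was shown the drawings, the bonds that change, the method and what was asked, and no number. The forecaster reasoned that the alkene was unactivated. It expected the lone substituent, a methylene with an ether oxygen, to withdraw slightly and to leave the reactivity close to that of a simple terminal alkene. The forecaster judged that the nitro-bearing ring and the chloropyridine arm were too remote to affect the bonding directly. It reasoned that this large substrate could offer contact to the nitrile oxide, and it expected that contact to lower the barrier.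

And the lengths? The forecaster pictured both new bonds as long at the transition state. It expected C1-C2 to be the shorter of the two, helped by favourable orbital overlap at the terminal carbon. It reasoned that O7 would keep a longer contact to the substituted carbon C4.

Now to the calculation. The neural network potential OrbMol v2 gave geometries and energies. The potential stands in for ωB97M-V with def2-TZVPD. A small network taught on similar steps at the potential's target DFT level corrected geometries and energies alike. Throughout, barriers are counted from the separate molecules, in gas-phase electronic energy.

What does the whole step come to? You get a reaction energy of -53.2 kcal/mol, between the isolated, relaxed molecules of the two sides. What is the barrier? The calculation shows a barrier that comes to 8.7 kcal/mol. The blind forecast of 11.0 kcal/mol for the barrier ended up 2.3 kcal/mol too high. One starting conformer stands behind the barrier.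

How far have the bonds changed at the transition state? Here GFN2-xTB gave charges and Wiberg bond orders. For the new bonds, you find a C1-C2 bond order of 0.28 at the saddle point and a C4-O7 bond order of 0.21. For the old bonds, you find a C1-C4 bond order of 1.68, a C2-N5 bond order of 2.10 and an N5-O7 bond order of 1.36.

What do the finished bonds measure? The computed structure has C1-C2 of length 1.51 Å in the path's last minimum and a C4-O7 distance of 1.44 Å in the path's last minimum. Turn now to the carbon-carbon contact, where you read a C1-C2 distance of 2.18 Å at the saddle point. The guess of 2.24 Å for C1-C2 was 0.06 Å too long. The carbon-oxygen contact comes to a C4-O7 distance of 2.22 Å at the transition state. The forecast of 2.40 Å for C4-O7 was 0.18 Å too long.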